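Which bonds change in the step `CC(=O)[N-:5][N+:7](C)=[CH2:6].COC(=O)O[CH:8]=[CH2:4]>>COC(=O)O[C@H:8]1[N:5](C(C)=O)[N:7](C)[CH2:6][CH2:4]1`, and what barrier does the calculation give it?

The acetyl group sits on N5, which carries the negative formal charge, and its neighbour N7 carries a methyl group and the positive formal charge. N7 is double-bonded to C6, an unsubstituted methylene end. On the alkene, C8 carries the oxygen of the methoxycarbonyloxy group and one hydrogen, while C4 is an unsubstituted methylene end. As drawn, from left to right, this step is a 1,3-dipolar cycloaddition of an azomethine imine to an alkene.

Two bonds form. C6, the carbon of the dipole, joins the methylene end of the alkene in the new bond C6-C4. N5, the acetyl-bearing nitrogen, joins the oxygen-bearing alkene carbon in the new bond N5-C8. C6-N7 drops to a single bond, and C4-C8 drops to a single bond. The formal charges on N5 and N7 are gone in the drawn product. New in that product is a five-membered ring with two neighbouring nitrogens. C8 is now a stereocentre, drawn with one configuration, and bears the methoxycarbonyloxy group, one hydrogen, N5 and C4.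

Both barriers count from the separated molecules, at B3LYP-D3(BJ)/def2-SVP, with geometries and harmonic frequencies of that level, as ideal gases at 298.15 K and 1 atm each; in this class two molecules meet at the saddle point. The path computed for this step runs through the endo saddle point. From electronic to Gibbs free energy a barrier adds three changes: zero-point energy, thermal enthalpy, and entropy times minus the temperature. In free energy the barrier of this step reads 21.4 kcal/mol, in electronic energy 5.9 kcal/mol: they differ by the correction, +15.5 kcal/mol. At the saddle point the two partners travel and tumble as one body; the free motion that is lost shows in the entropy term, +14.5 kcal/mol by itself. Over 101 counted steps of the class: a median correction of +14.6 kcal/mol, +13.8 kcal/mol to +15.4 kcal/mol for four in five; this step's correction lies over that range. A margin of 0.8 kcal/mol around the electronic barrier plus 14.6 kcal/mol took in at least four in five of these steps: keep it for a further step. This step's own sum, 20.5 kcal/mol, misses the computed 21.4 kcal/mol by 0.9 kcal/mol: outside the margin. B3LYP-D3(BJ)/def2-SVP puts this step's electronic barrier too low: on the same geometries ωB97M-V/def2-TZVP gives 14.4 kcal/mol.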